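Start with what you can read off the drawing, which groups sit on or next to the reacting atoms, in `Cl[C:6]([CH:7]=[CH2:8])=[CH2:4].c1csc([CH:1]=[O:5])c1>>Cl[C:6]1=[CH:7][CH2:8][C@H:1](c2cccs2)[O:5][CH2:4]1`. As drawn, from left to right, this step is a hetero-Diels-Alder reaction of a diene with a heterodienophile. What is the diene? It is `[CH2:8]=[CH:7][C:6](=[CH2:4])Cl`, a chain of four carbons, C4, C6, C7 and C8, with its two double bonds at C6-C4 and C8-C7. Both ends, C4 and C8, are methylene ends, and those are the diene atoms that react. Chlorine sits on C6, right next to the end C4, while C7, next to the end C8, carries a hydrogen. And the heterodienophile? It is `[O:5]=[CH:1]c1cccs1`, an aldehyde whose carbon C1 bears one hydrogen and a thiophene ring, joined through the ring carbon next to sulfur; the double bond C1-O5 is the reacting unit, and O5 bears nothing else. Which bonds change? Two bonds form: C8-C1 links carbon to carbon, and C4-O5 links the other end of the diene to the oxygen. C1-O5, C6-C4 and C8-C7 each drop to a single bond, and C7-C6 rises to a double bond. What is new in the product, `Cl[C:6]1=[CH:7][CH2:8][C@H:1](c2cccs2)[O:5][CH2:4]1`? A six-membered ring of five carbons and one oxygen, with chlorine on its one double bond. C1 is now a stereocentre, drawn as a single configuration, bearing the thiophene ring, a hydrogen, O5 and C8. In this class two molecules meet at the saddle point; its barriers here are measured from the separated molecules, at B3LYP-D3(BJ)/def2-SVP, on that level's own geometries and harmonic frequencies, each gas ideal at 1 atm, 298.15 K. The Gibbs free energy of activation is the electronic barrier plus the changes in zero-point energy and thermal enthalpy, plus the entropy term, which is minus the temperature times the change in entropy. This step's barrier goes from 22.9 kcal/mol in electronic energy to 37.8 kcal/mol in free energy: by +14.9 kcal/mol. At the saddle point the two partners travel and tumble as one body; the free motion that is lost shows in the entropy term, +14.0 kcal/mol by itself. Counted over 630 of the class's steps, the correction has a median of +15.1 kcal/mol; the middle four fifths reach from +14.2 kcal/mol to +15.9 kcal/mol; the step told here lies inside that range. An estimate for a further step of the class: its electronic barrier and 15.1 kcal/mol on top, give or take 0.9 kcal/mol; at least four counted steps in five bear that out. Here: 22.9 kcal/mol plus 15.1 kcal/mol makes 38.0 kcal/mol, against 37.8 kcal/mol computed: 0.2 kcal/mol apart, inside the margin.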